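`CC(=O)[C:9]#[N+:8][N-:4]C.C1CC1[N:3]=[CH2:6]`

The ring in which the bonds change consists, at the saddle point, of five atoms, C9, N8, N4, C6 and N3, and the step that brings them into that ring is drawn as `CC(=O)[C:9]#[N+:8][N-:4]C.C1CC1[N:3]=[CH2:6]>>CC(=O)[C:9]1=[N:8][N:4](C)[CH2:6][N:3]1C1CC1`. The step drawn here, read from left to right, is a 1,3-dipolar cycloaddition of a nitrile imine to an imine.

The nitrile imine, `C[N-][N+]#CC(C)=O`, is an open chain, and its labels appear in `CC(=O)[C:9]#[N+:8][N-:4]C`. C9 stands at one end of the reacting part of this chain and carries an acetyl group, whose carbonyl carbon is the one further neighbour of C9. A triple bond joins C9 to N8, which bears a formal positive charge. A single bond joins N8 to N4, which bears a formal negative charge. N4 carries a methyl group, and N8 carries no substituent.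

The imine, `C=NC1CC1`, with its labels in `C1CC1[N:3]=[CH2:6]`, has a double bond between N3 and C6. C6 is a methylene end, bearing two hydrogens and no other group. N3 carries a cyclopropyl group, attached through one carbon of its three-membered ring.

Two bonds form between these molecules. C9-N3 forms between the carbon that bears the acetyl group and the nitrogen that bears the cyclopropyl group. N4-C6 forms between the nitrogen that bears the methyl group and the methylene end. Within the nitrile imine, C9-N8 drops to a double bond. Within the imine, N3-C6 drops to a single bond. N4-N8 is drawn as a single bond on both sides of the arrow, and the formal charges on N8 and N4 are absent from the drawn product.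

That product, `CC(=O)C1=NN(C)CN1C1CC1`, labelled `CC(=O)[C:9]1=[N:8][N:4](C)[CH2:6][N:3]1C1CC1`, is a neutral five-membered ring, which runs in the order C9, N8, N4, C6, N3 and closes back to C9. Its one ring double bond lies between C9 and N8. The acetyl group remains on C9, the methyl group on N4 and the cyclopropyl group on N3, while C6 keeps its two hydrogens and stands between the two nitrogens N3 and N4.

At B3LYP-D3(BJ)/def2-SVP in the gas phase: electronic energies, counted from the complex of the two partners; a bond's progress is the share made of its change in Wiberg bond order between the path's two ends. 6.2 kcal/mol up to the saddle point, -49.0 kcal/mol from end to end of the path. At the saddle point C9-N3 measures 2.12 Å (bond order 0.26) and N4-C6 measures 2.73 Å (bond order 0.08). There the two forming bonds have come 16% of their way on the mean; in its class, 39 steps computed alike, the median is 21% and eight of ten lie between 19% and 24%: this step lies under the lower end of that span. Cut in two at their median reaction energy, -52.4 kcal/mol, these steps part so: the more downhill half has its saddle points at a median of 20%, the other half at 22%: 2 points apart, the more downhill half the less far along, but step by step the tie is weak (a correlation of +0.39 between reaction energy and progress; under +0.50): in this class the two halves do not part clearly; this step is of the less downhill half. Three classes computed alike, in the order of their median reaction energies, each with that median and with the median of how far the bonds have come at its saddle points: this step's class, 39 steps: -52.4 kcal/mol, 21%; a ring closure of an alpha-diazoimine to a 1,2,3-triazole, 70 steps: -21.4 kcal/mol, 20%; a retro-Diels-Alder loss of carbon dioxide from the bicyclic adduct of a 2-pyrone and an alkene, 59 steps: -8.5 kcal/mol, 54%. On a next step of this step's class allow for 3 points to either side of the class's median: eight of ten or more of its steps lie within that.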